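Which bonds have to be made and broken when methanol meets this carbonyl oxide, `FC(F)(F)[C:3](C(F)(F)F)=[O+:8][O-:1].C[OH:2]>>C[O:2][C:3](C(F)(F)F)(C(F)(F)F)[O:8][OH:1]`?

The step drawn here, read from left to right, is an addition of the O-H bond of a single water or alcohol molecule across a carbonyl oxide, computed in the gas phase.

Two bonds form and one breaks. C3-O2 forms, joining the methanol oxygen to the carbon of the carbonyl oxide. O1-H2 forms, placing the hydroxyl hydrogen on the terminal oxygen. O2-H2 breaks, so methanol parts with that hydrogen. C3-O8 drops to a single bond.

Now take the molecules one at a time, starting on the left, which holds two of them. The carbonyl oxide `[O-:1][O+:8]=[C:3](C(F)(F)F)C(F)(F)F` is built on a chain of three heavy atoms, running from C3 through O8 to O1. As drawn, O8 carries a formal positive charge and O1 a formal negative charge, and the molecule as a whole is neutral. C3 carries two trifluoromethyl groups. Its partner, `C[OH:2]`, is methanol, and O2 carries the methyl group.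

The right side holds one molecule, `C[O:2][C:3]([O:8][OH:1])(C(F)(F)F)C(F)(F)F`, a hydroperoxide. Its C3 has four single bonds, and O2 is now the oxygen of a methoxy group on that carbon. O8 and O1 are both formally neutral in this molecule, and O1 ends the hydroperoxy group.

The class is one in which two molecules become one; each reaction energy is the difference between the separate, relaxed molecules of the two sides: what the product side has, less what the reactant side has; the geometries, the harmonic frequencies and the energies all come from one level, B3LYP-D3(BJ)/def2-SVP in the gas phase; each species counts as an ideal gas at 1 atm, 298.15 K.

The correction of this step is +15.3 kcal/mol: its reaction energy is -60.3 kcal/mol in electronic energy and -45.0 kcal/mol in free energy.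

+13.0 kcal/mol is the entropy term by itself: two freely moving molecules have become one, which trades translation and rotation for vibration; zero-point energy and thermal enthalpy make up the other +2.3 kcal/mol of the correction.

Class aside, over 22,021 computed steps in which two molecules become one, none larger than 28 non-hydrogen atoms, the median of the corrections is +18.1 kcal/mol and four in five fall between +16.1 kcal/mol and +19.7 kcal/mol; for a step whose class is not counted, that gives: electronic reaction energy plus 18.1 kcal/mol, margin 2.0 kcal/mol. That count is mostly of cycloadditions, though, and a whole class of any kind can lie outside its margin, often at about 15 kcal/mol.

In this one class 95 steps are counted: median correction +15.4 kcal/mol, four fifths of them between +13.6 kcal/mol and +16.6 kcal/mol; the step told here stands inside that range.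

On a further step of the class the estimate of the reaction energy in free energy is its electronic reaction energy plus 15.4 kcal/mol, give or take 1.8 kcal/mol, as far as that range reaches from the median; such a margin covers the correction alone and says nothing of how accurate either reaction energy is.

On this step the coarser rule gives -42.2 kcal/mol against -45.0 kcal/mol computed: 2.8 kcal/mol apart, outside the coarser rule's margin of 2.0 kcal/mol.

The class's rule, worked likewise: -60.3 kcal/mol plus 15.4 kcal/mol gives -44.9 kcal/mol, 0.1 kcal/mol from the computed -45.0 kcal/mol, inside the class's margin of 1.8 kcal/mol; on this step the class's rule is the closer of the two.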